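Question: what barrier and what reaction energy does this step have at each of five levels of theory, and where does each barrier stand against the level of the geometry?

The reaction as drawn is `Br[c:8]1[cH:2][cH:5]o[cH:7]1.FC(F)(F)/[N:6]=[CH:9]/c1ccccc1>>FC(F)(F)[N:6]1[C@@H:5]2O[C@@H:7]([C:8](Br)=[CH:2]2)[C@@H:9]1c1ccccc1`. In the five-membered ring, bromine sits on C8, next to C7. C7 and C5 are the two ring carbons bound to the ring oxygen, each with one hydrogen, and C2 lies between C8 and C5. In the other partner, N6 carries a trifluoromethyl group and C9 carries a phenyl group and one hydrogen.

C7-C9 and C5-N6 are the two bonds that form, and the ring oxygen then bridges C5 and C7. C8-C2 rises to a double bond that keeps the bromine on C8. C7-C8, C2-C5 and C9-N6 each drop to a single bond. As drawn, from left to right, this step is a hetero-Diels-Alder reaction of a diene with a heterodienophile.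

The saddle point is the exo one, with phenyl as the reference group, and its reacting atoms form a ring of six atoms. This saddle point and the minima on both sides were optimised at B3LYP-D3(BJ)/def2-SVP in gas phase. Each further level here is a single point on those geometries. How high is the barrier at each level, and what lies between the two sides of the reaction?

Throughout, energies are given in electronic energy at B3LYP-D3(BJ)/def2-SVP in the gas phase and a barrier is counted from the separated molecules, unless something else is named. The geometry's own level gives a barrier of 18.8 kcal/mol at B3LYP-D3(BJ)/def2-SVP in the gas phase, in electronic energy, above the separated molecules. The first single point gives a barrier of 23.6 kcal/mol at B3LYP-D3(BJ)/def2-TZVP//B3LYP-D3(BJ)/def2-SVP in the gas phase, in electronic energy, above the separated molecules. Next comes a barrier of 21.8 kcal/mol at M06-2X/def2-TZVP//B3LYP-D3(BJ)/def2-SVP in the gas phase, in electronic energy, above the separated molecules. The third single point gives a barrier of 20.5 kcal/mol at ωB97M-V/def2-TZVP//B3LYP-D3(BJ)/def2-SVP in the gas phase, in electronic energy, above the separated molecules. The fourth gives a barrier of 23.9 kcal/mol at ωB97X-D/def2-TZVP//B3LYP-D3(BJ)/def2-SVP in the gas phase, in electronic energy, above the separated molecules.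

Now the two sides of the reaction. The geometry's own level gives a reaction energy of -1.8 kcal/mol at B3LYP-D3(BJ)/def2-SVP in the gas phase, in electronic energy, between the separate, relaxed molecules of the two sides. The first single point gives a reaction energy of 4.7 kcal/mol at B3LYP-D3(BJ)/def2-TZVP//B3LYP-D3(BJ)/def2-SVP in the gas phase, in electronic energy, between the separate, relaxed molecules of the two sides. Next comes a reaction energy of -1.8 kcal/mol at M06-2X/def2-TZVP//B3LYP-D3(BJ)/def2-SVP in the gas phase, in electronic energy, between the separate, relaxed molecules of the two sides. The third single point gives a reaction energy of -5.2 kcal/mol at ωB97M-V/def2-TZVP//B3LYP-D3(BJ)/def2-SVP in the gas phase, in electronic energy, between the separate, relaxed molecules of the two sides. The fourth gives a reaction energy of -2.1 kcal/mol at ωB97X-D/def2-TZVP//B3LYP-D3(BJ)/def2-SVP in the gas phase, in electronic energy, between the separate, relaxed molecules of the two sides.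

Where does each single point stand against the geometry's own level? For the first single point, in electronic energy in the gas phase, the change from B3LYP-D3(BJ)/def2-SVP to B3LYP-D3(BJ)/def2-TZVP//B3LYP-D3(BJ)/def2-SVP raises the barrier, counted from the separated molecules, by 4.8 kcal/mol. For the second, in electronic energy in the gas phase, the change from B3LYP-D3(BJ)/def2-SVP to M06-2X/def2-TZVP//B3LYP-D3(BJ)/def2-SVP raises the barrier, counted from the separated molecules, by 3.0 kcal/mol. For the third, in electronic energy in the gas phase, the change from B3LYP-D3(BJ)/def2-SVP to ωB97M-V/def2-TZVP//B3LYP-D3(BJ)/def2-SVP raises the barrier, counted from the separated molecules, by 1.7 kcal/mol. For the fourth, in electronic energy in the gas phase, the change from B3LYP-D3(BJ)/def2-SVP to ωB97X-D/def2-TZVP//B3LYP-D3(BJ)/def2-SVP raises the barrier, counted from the separated molecules, by 5.1 kcal/mol.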